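`C[C:5]1=[CH:2][O:6][CH2:3]1`

A methyl group sits on C5 in the reaction as drawn, `C[C:5]1=[CH:2][O:6][CH2:3]1>>C[C:5]([CH:2]=[O:6])=[CH2:3]`. The step drawn here, read from left to right, is a four-electron ring opening of a 2H-oxete. C5 is the ring carbon bonded to both C2 and C3. The ring has four atoms: C5, C2, O6 and C3. C2 carries one hydrogen and C3 carries two, and O6 stands between them. In the oxete, C5 and C2 share the double bond, and C3 is bonded to O6 and C5 by single bonds. The product is an open-chain aldehyde. O6-C3 breaks. O6-C2 rises to a double bond, and C2 is the aldehyde carbon. C5-C3 rises to a double bond, and C3 is a methylene end. C2-C5 drops to a single bond, the link between the aldehyde carbon and C5. The zero of every barrier is the reactant at its lowest located minimum; the structures are the gas-phase ones throughout, and a solvent model is laid on them in single-point calculations; every barrier here is an electronic energy at B3LYP-D3(BJ)/def2-SVP. In a conductor-like polarizable continuum model of acetonitrile this step's barrier is 26.6 kcal/mol; in the SMD (solvation model based on density) continuum model of acetonitrile it is 27.2 kcal/mol; that makes a shift of +0.6 kcal/mol. Across the 318 steps counted in this class, eight of ten shifts lie from +0.1 kcal/mol to +0.5 kcal/mol, around a median of +0.3 kcal/mol; this step is one of the counted; it lies above that span. When a further step of the class is taken up, the barrier in the conductor-like model of acetonitrile plus 0.3 kcal/mol serves as the estimate of the one in the SMD model of acetonitrile; the margin that goes with the estimate is 0.2 kcal/mol, the span's greatest distance from the median; the margin speaks of the shift alone and leaves open whether either model is right; with 0.2 kcal/mol of margin on 0.3 kcal/mol, eight cases of ten share the sign of the shift, while its size runs from +0.1 kcal/mol to +0.5 kcal/mol. With this step's own numbers the rule reads 26.6 kcal/mol plus 0.3 kcal/mol, or 26.9 kcal/mol; computed in the SMD model of acetonitrile, the barrier is 27.2 kcal/mol, a distance of 0.3 kcal/mol, outside the margin; the barrier in the conductor-like model of acetonitrile, left as it is, lies 0.6 kcal/mol from the value computed in the SMD model of acetonitrile.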